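In the reaction as drawn, `n1oc(C)cc1NS(=O)(=O)c1ccc([C:4]#[CH:8])cc1.C1CCCC([N:7]=[N+:3]=[N-:1])C1>>c1(C)cc(no1)NS(c1ccc(-[c:4]2[n:7](C3CCCCC3)[n:3][n:1][cH:8]2)cc1)(=O)=O`, the alkyne carbon C4 carries a benzene ring, and para to it on that ring stands a sulfonyl group whose nitrogen bears a methylisoxazole ring; the terminal carbon C8 carries only its hydrogen. On the azide, N7 carries the cyclohexyl ring, N3 is the central nitrogen and N1 is the terminal one, with no substituent. As drawn, the step is a cycloaddition of an azide to a terminal alkyne that gives the 1,5-triazole. C8-N1 and C4-N7 are the new bonds, and they close a ring of C4, C8, N1, N3 and N7. In the product, the benzene ring on C4 and the cyclohexyl ring on N7 stand on neighbouring ring atoms. C8-C4, N7-N3 and N3-N1 are multiple bonds in the reactants and ring bonds in the product. The origin of the geometries and energies is a neural network potential named OrbMol v2. The potential approximates ωB97M-V with def2-TZVPD. Geometries and energies both include a correction from a small network trained on related steps at the potential's target DFT level.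

Do the two new bonds have equal lengths at the transition state? In the optimised structure, C4-N7 in the transition structure, 2.16 Å, is longer than C8-N1, 2.09 Å. Beside these, the calculation shows a C8-N1 separation of 1.36 Å at the end of the path and C4-N7 measuring 1.36 Å at the product end of the path.

Distances alone leave the bonding open, and the next measures need a definition: GFN2-xTB provided charges and Wiberg bond orders. How far has each bond changed at the saddle point? The new bonds appear as C8-N1 with a bond order of 0.31 in the transition state and C4-N7 with a bond order of 0.23. Beside them stand C8-C4 with a bond order of 2.52, N7-N3 with a bond order of 1.49 and N3-N1 with a bond order of 2.05.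

How high does the transition state stand, and what is the energy balance of the step? For the energies, gas-phase electronic energy is meant, measured from the partners' complex. This step has an activation barrier of 24.0 kcal/mol. The balance of the whole step is an energy change of -65.7 kcal/mol between the path's two minima. The barrier is counted from a single conformer and arrangement of the partners, and a lower one may exist.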